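Student: What happens, bond by bond, when this silyl ketene closes its ring?

Tutor: Take it slowly, and keep the labels beside you. Let us read the drawing together: `C[Si](C)(C)[C:8](/[CH:4]=[CH:3]\[CH:2]=[CH:5]\C)=[C:1]=O>>C[Si](C)(C)[C:8]1=[CH:4][CH:3]=[CH:2][C@H:5](C)[C:1]1=O`. Start on the left. C1 is the ketene carbon, double-bonded to the oxygen and to C8. C8 carries the trimethylsilyl group and also the chain, which runs on through C4, C3 and C2 to C5. C4, C3 and C2 each bear one hydrogen. C5 stands at the end of that chain and bears a methyl group and one hydrogen. C1 and C5 are the two carbons that meet.

Now look at the right. C1-C5 forms. The oxygen stays on C1 as a ketone carbonyl, the silyl group stays on C8, and the methyl group stays on C5, which is a stereocentre on this side. The molecule on the right has a six-membered carbon ring. Inside that ring, C1 sits between C8 and C5, and C2 sits between C3 and C5.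

The drawing also moves double bonds around. C8-C4 rises to a double bond, and C3-C2 rises to a double bond. C1-C8 drops to a single bond, C4-C3 drops to a single bond, and C2-C5 drops to a single bond. You can trace all of that with a pencil; the remaining matters are numbers.

As drawn, from left to right, this step is a six-electron ring closure of a dienylketene to a cyclohexa-2,4-dienone.

A word on those numbers comes first. Unless something else is named, an energy here is an electronic energy at B3LYP-D3(BJ)/def2-SVP in the gas phase, and a barrier is counted from the minimum at the reactant end of the path. The bond orders are of Wiberg's kind, in the IAO basis and the charges are IAO charges. The path has a single stage.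

Where does the transition state lie? The transition state comes at 44% of the stretch of the path in which the bonds change. Keep your eye on C1 and C5 there: at 44% of the stretch of the path in which the bonds change the electronic energy at B3LYP-D3(BJ)/def2-SVP in the gas phase is 8.8 kcal/mol above the minimum at the reactant end of the path, with C1-C5 at 2.16 Å (bond order 0.31). The climb is a barrier in electronic energy above the minimum at the reactant end of the path at B3LYP-D3(BJ)/def2-SVP in the gas phase that comes to 8.8 kcal/mol. Beside it stands a barrier in electronic energy above the minimum at the reactant end of the path at ωB97M-V/def2-TZVP//B3LYP-D3(BJ)/def2-SVP in the gas phase that comes to 13.4 kcal/mol.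

How far has the bond change come at the transition state? Judged by how far the bond change has come at the transition state, 31% (under 40% early, over 60% late), the transition state is early; the per cent of the stretch says where it lies on the way, which is another measure.

Where does C1-C5 reach half of its change? C1-C5 reaches half of its change at 56% of the stretch of the path in which the bonds change.

Stay with C1-C5 for the next point: at 75% of the stretch of the path in which the bonds change the electronic energy at B3LYP-D3(BJ)/def2-SVP in the gas phase is 1.9 kcal/mol below the minimum at the reactant end of the path, with C1-C5 at 1.85 Å (bond order 0.73). The point at 75% of that stretch is not the path's end: its energy stands 20.7 kcal/mol above the minimum at the product end of the path. The step has a -22.6 kcal/mol reaction energy in electronic energy between the minima at the two ends of the path at B3LYP-D3(BJ)/def2-SVP in the gas phase.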